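Start at the reactant end of the path, where no bond has started to change and the molecule is still a bromopyridine carrying an azide. The step as drawn is `Brc1cc[c:5]([N:1]=[N+:7]=[N-:3])[n:9]c1>>Brc1cc[c:5]2[n:1][n:7][n:3][n:9]2c1`. As drawn, from left to right, this step is an azide-tetrazole ring closure.

Read the left side the way you read any drawing. C5 is a ring carbon, and it carries a chain of three nitrogens: N1 sits on C5, N7 stands in the middle with a formal plus charge, and N3 is the free end with a formal minus charge. N9 is the ring nitrogen bonded directly to C5. The six-membered ring holds five carbons and one nitrogen. The bromine stands on another ring carbon, and no bond to it changes.

Now the right side. The product as drawn has a new five-membered ring of four nitrogens and one carbon, fused to the original six-membered ring, and the formal charges are gone from the drawing. Comparing the two sides, one new bond must form: N9-N3, which joins the free end of the chain to the ring nitrogen. On the right, N9 has three neighbours: C5, N3 and a ring carbon. No bond breaks as drawn. Further bonds change in their order only. Throughout, the charges are IAO charges and the bond orders are of Wiberg's kind, in the IAO basis. The computed order goes up at C5-N1 and down at N7-N3. On the left, C5-N1 is drawn as a single bond and N7-N3 as a double bond; on the right, both belong to the new ring. In the product's Kekulé form, C5-N1 has become double and N1-N7 and C5-N9 single, while N7-N3 is still double, though its computed order falls.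

That leaves practical questions for anyone planning to make this compound. How high is the climb to close the ring? Where on the path does the transition state lie? At what point does the new bond reach the midpoint of its change? And how do the two ends of the path compare in energy?

Unless something else is named, an energy here is an electronic energy at B3LYP-D3(BJ)/def2-SVP in the gas phase, and a barrier is counted from the minimum at the reactant end of the path.

The distance to watch is the one between N9 and N3, the two atoms of the new bond. 26% into the stretch of the path in which the bonds change, the electronic energy at B3LYP-D3(BJ)/def2-SVP in the gas phase stands at 19.5 kcal/mol above the minimum at the reactant end of the path; N9-N3 is 2.20 Å long (bond order 0.23).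

Next, the top of the climb and its place on the path. The transition state comes at 49% of the stretch of the path in which the bonds change, and judged by how far the bond changes have come, the transition state is early. The calculation puts the climb at a 21.5 kcal/mol barrier in electronic energy above the minimum at the reactant end of the path at B3LYP-D3(BJ)/def2-SVP in the gas phase; beside it stands a 20.7 kcal/mol barrier in electronic energy above the minimum at the reactant end of the path at ωB97M-V/def2-TZVP//B3LYP-D3(BJ)/def2-SVP in the gas phase.

Then back to the new bond and the question of its midpoint. N9-N3 reaches half of its change at 60% of the stretch of the path in which the bonds change.

One further point lies on the far side of the transition state, and the distance to read there is the same one. 75% into the stretch of the path in which the bonds change, the electronic energy at B3LYP-D3(BJ)/def2-SVP in the gas phase stands at 17.4 kcal/mol above the minimum at the reactant end of the path; N9-N3 is 1.68 Å long (bond order 0.81).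

For scale, the point at 75% of that stretch is not the path's end: its energy stands 14.2 kcal/mol above the minimum at the product end of the path. The step has a reaction energy in electronic energy between the minima at the two ends of the path at B3LYP-D3(BJ)/def2-SVP in the gas phase that comes to 3.2 kcal/mol. With the geometries unchanged, a better level, ωB97M-V/def2-TZVP, gives this step a reaction energy of -2.6 kcal/mol. In electronic energy the step is therefore downhill, not uphill.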